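`CC[C:6]1=[CH:3][CH:9]=[CH:4][C@@H:7]1[B:8](C)C>>CC[C:6]1=[CH:7][C@@H:4]([B:8](C)C)[CH:9]=[CH:3]1`

`C[B:8](C)[C@H:7]1[CH:4]=[CH:9][CH:3]=[C:6]1Br>>C[B:8](C)[C@@H:4]1[CH:7]=[C:6](Br)[CH:3]=[CH:9]1`

The pair shown is made of two reactions of a single class: each time, from left to right as drawn, a [1,5]-sigmatropic shift of a boryl group around a cyclopentadiene ring.

A single group separates the two structures: the ethyl member carries an ethyl group on C6, and the bromo member carries a bromine atom on that same carbon. Each left-hand side is a cyclopentadiene with a dimethylboryl group on its saturated ring carbon, C7, which also bears one hydrogen. Each right-hand side is an isomer of its left-hand side, with the dimethylboryl group on C4, now the saturated ring carbon. In both reactions the bond B8-C4 is new on the right-hand side, and B8-C7 is gone. In the ring, C7-C6 and C9-C3 are single on the left-hand side and double on the right-hand side, whereas C4-C9 and C3-C6 are double on the left-hand side and single on the right-hand side. The varied group stands on C6, an end of two ring bonds whose drawn order changes. On the left-hand side C6 is bonded to C7, the carbon holding boron, so the group sits next to that atom. On the right-hand side C7 lies between C6 and C4, the carbon now holding boron.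

A reaction energy is, for both members, the difference between the reactant and the product, each at its lowest located minimum, left-hand side subtracted from right-hand side; two reaction energies within 1.0 kcal/mol of each other are too close to call; otherwise the more negative one is named as the lower; the structures of reactants and products were optimised once, at B3LYP-D3(BJ)/def2-SVP, and both levels use them; only the level changes; the reaction energies stay electronic and in the gas phase. At B3LYP-D3(BJ)/def2-SVP the reaction energy of the ethyl member is 0.4 kcal/mol and that of the bromo member 1.3 kcal/mol; neither is named as the lower, since 0.9 kcal/mol is too close to call. Taken at B3LYP-D3(BJ)/def2-TZVP, the reaction energy is 0.0 kcal/mol in the ethyl member's case and 1.1 kcal/mol in the bromo member's; the difference comes to 1.1 kcal/mol, and the lower value belongs to the ethyl member. On paper, the bromo member's reaction forwards and the ethyl member's backwards add up to an exchange, whose energy is the bromo member's reaction energy less the ethyl member's. Between B3LYP-D3(BJ)/def2-SVP and B3LYP-D3(BJ)/def2-TZVP the shifts in reaction energy are -0.4 kcal/mol for the ethyl member, -0.2 kcal/mol for the bromo member; the difference reads +0.9 kcal/mol at B3LYP-D3(BJ)/def2-SVP and +1.1 kcal/mol at B3LYP-D3(BJ)/def2-TZVP and so changes by 0.2 kcal/mol. From 53 reactions of this class 71 pairs were formed and counted: 0.2 kcal/mol is the median size of a difference's change, 0.3 kcal/mol that of a reaction energy's shift; in eight pairs out of ten the change is 0.6 kcal/mol or less; a lower member is named at B3LYP-D3(BJ)/def2-SVP in 49 pairs; at B3LYP-D3(BJ)/def2-TZVP that member stays lower in 46, gives way in none, and the call is too close in 3; the pairs counted for the class include this pair. On a further pair from this class, the difference at B3LYP-D3(BJ)/def2-SVP is kept as the estimate at B3LYP-D3(BJ)/def2-TZVP, with 0.6 kcal/mol either way covering eight cases out of ten; the ranking is kept in 46 of 49 ranked pairs; for a single reaction energy the median shift is 0.3 kcal/mol: above a difference's 0.2 kcal/mol, yet under twice that; what is measured is the change of level, not the error of either level. For this pair the rule is off by 0.2 kcal/mol, a miss within the 0.6 kcal/mol that covers eight pairs in ten; the call is too close at B3LYP-D3(BJ)/def2-SVP; at B3LYP-D3(BJ)/def2-TZVP the lower reaction energy belongs to the ethyl member.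

How often such an estimate holds was counted on some computed cases of the class; for further cases it may hold less often.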